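`C[N:9]1[C:1](=[O:6])[C:7](=O)[C:8](Cl)=[C:5]1c1c(F)c(F)c(F)c(F)c1F>>C/[N:9]=[C:5](\c1c(F)c(F)c(F)c(F)c1F)[C:8](Cl)=[C:7]=O.[C-:1]#[O+:6]`

`C[N:9]1[C:1](=[O:6])[C:7](=O)[C:8](Cl)=[C:5]1c1ccccc1>>C/[N:9]=[C:5](\c1ccccc1)[C:8](Cl)=[C:7]=O.[C-:1]#[O+:6]`

Taken from left to right as drawn, each of the two reactions is a loss of carbon monoxide from a pyrrole-2,3-dione to an imidoylketene.

The pentafluorophenyl member and the phenyl member share one five-membered ring on the left-hand side. Its atoms run N9, C1, C7, C8, C5 and back to N9. N9 carries a methyl group, C7 bears a carbonyl oxygen, and C8 carries the chlorine. The right-hand side of each reaction holds two molecules: carbon monoxide, made up of C1 and O6, and an open chain in which N9 is bonded to C5, C5 to C8 and C8 to C7. The ring is gone on that side: N9-C1 breaks and C1-C7 breaks. No bond on the right-hand side joins two atoms that are unbonded on the left-hand side. N9-C5 rises to a double bond, C7-C8 rises to a double bond, and C8-C5 drops to a single bond. C1 and O6, doubly bonded on the left-hand side, are triply bonded in carbon monoxide. The one group that is changed stands on C5: a pentafluorophenyl group in the pentafluorophenyl member, a phenyl group in the phenyl member. On both sides of each reaction it sits directly on C5, an atom of N9-C5 and of C8-C5. C5 belongs to neither broken bond, and it is next to N9, an atom of N9-C1.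

Structures are not part of the comparison: reactants and products are those optimised at B3LYP-D3(BJ)/def2-SVP for both levels; what is compared throughout is the electronic reaction energy in the gas phase; a reaction energy is, for both members, the difference between the separate, relaxed molecules of the two sides, left-hand side subtracted from right-hand side; a difference of 1.0 kcal/mol or less is too close to call; above that, the lower reaction energy is the more negative or less positive one.

The pentafluorophenyl member has a reaction energy of 43.8 kcal/mol at B3LYP-D3(BJ)/def2-SVP, the phenyl member one of 47.0 kcal/mol; the pentafluorophenyl member's reaction energy is the lower of the two, by 3.2 kcal/mol.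

At B3LYP-D3(BJ)/def2-TZVP, 35.1 kcal/mol is computed as the reaction energy of the pentafluorophenyl member, 38.5 kcal/mol as that of the phenyl member, so that the pentafluorophenyl member lies 3.4 kcal/mol lower.

Subtracting the pentafluorophenyl member's reaction energy from the phenyl member's gives the energy of a formal exchange: the phenyl member's reaction forwards, the pentafluorophenyl member's backwards.

The pentafluorophenyl member's reaction energy shifts by -8.7 kcal/mol between B3LYP-D3(BJ)/def2-SVP and B3LYP-D3(BJ)/def2-TZVP; the phenyl member's shifts by -8.5 kcal/mol; the difference reads +3.2 kcal/mol at B3LYP-D3(BJ)/def2-SVP and +3.4 kcal/mol at B3LYP-D3(BJ)/def2-TZVP and so changes by 0.2 kcal/mol.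

The count for this class covers 252 pairs built from 158 reactions: the median shift of a reaction energy is 9.0 kcal/mol in size, the median change of a difference 0.3 kcal/mol; eight in ten differences change by 0.6 kcal/mol or less; a lower member is named at B3LYP-D3(BJ)/def2-SVP in 196 pairs; at B3LYP-D3(BJ)/def2-TZVP that member stays lower in 187, gives way in none, and the call is too close in 9; the pairs counted for the class include this pair.

Given a further pair from this class, the difference at B3LYP-D3(BJ)/def2-SVP is kept as the estimate at B3LYP-D3(BJ)/def2-TZVP, with 0.6 kcal/mol either way covering eight cases out of ten; of the 196 ranked pairs the ranking survives in 187; for a single reaction energy the median shift is 9.0 kcal/mol: at least twice a difference's 0.3 kcal/mol; agreement between the two settings is counted; the accuracy of either level is a separate matter.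

This pair's own difference changes by 0.2 kcal/mol between the two settings, within the rule's 0.6 kcal/mol; the pentafluorophenyl member stays the lower member, at B3LYP-D3(BJ)/def2-SVP and at B3LYP-D3(BJ)/def2-TZVP.

How often such an estimate holds was counted on some computed cases of the class; for further cases it may hold less often.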